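The question: for the step `CO[C@@:9]12[CH:4]=[CH:11][C@@H:10]([C:7](=O)[O:6]1)[CH:3]=[C:1]2C(F)(F)F>>CO[c:9]1[cH:4][cH:11][cH:10][cH:3][c:1]1C(F)(F)F.O=[C:7]=[O:6]`, how high is the barrier, how long are the two breaking bonds at the transition state, and what does that transition state look like?

A forecaster working blind had the structures, the bonds that change, the level and the medium in front of it, and no number from the calculation. The step drawn here, read from left to right, is a retro-Diels-Alder loss of carbon dioxide from the bicyclic adduct of a 2-pyrone and an alkyne. The reactant `CO[C@:9]12[CH:4]=[CH:11][C@H:10]([CH:3]=[C:1]1C(F)(F)F)[C:7](=O)[O:6]2` holds a six-membered carbon ring spanned by a lactone bridge. C9 and C10 are the two bridgehead atoms, and they lie across the ring from each other. The bridge between them runs through O6 and C7, and C7 is the carbonyl carbon. C9 also carries the methoxy group, while C10 carries a hydrogen. C1 stands next to C9 and carries the trifluoromethyl group. C11-C4 and C3-C1 are drawn as double bonds. The two bonds that break are C10-C7 and C9-O6. C7 and O6 leave with the other oxygen as carbon dioxide, `O=C=O`, and the six ring carbons end up in the benzene ring of `COc1ccccc1C(F)(F)F`.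

The forecaster reasoned that the change from a bicyclic lactone to a benzene ring and carbon dioxide would release a great deal of energy. It concluded that the transition state should come early. The forecaster expected both breaking bonds to be stretched at that point, each to a length of its own. The forecaster reasoned that the methoxy group on C9 would help C9-O6 to loosen. It thought that C10-C7 would have no comparable help, since C10 bears only hydrogen and C7 is a carbonyl carbon. The forecaster judged that the trifluoromethyl group on C1 would temper the help at C9. The barrier should ease as the ring begins to flatten and the new benzene ring starts to take shape. The forecaster concluded with one value for the barrier and one length for each of the two bonds.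

Now the calculation, energy first. Barriers are counted from the reactant at its lowest located minimum; unless something else is named they are given in electronic energy, in the gas phase, at ωB97M-V/def2-TZVP//B3LYP-D3(BJ)/def2-SVP. The step as a whole comes with a -43.0 kcal/mol reaction energy in electronic energy between the separate, relaxed molecules of the two sides at ωB97M-V/def2-TZVP//B3LYP-D3(BJ)/def2-SVP in the gas phase. The climb to the saddle point is the next thing to settle. On the geometries optimised at B3LYP-D3(BJ)/def2-SVP, the saddle point's and those of the minima on both sides, the barrier in electronic energy above the reactant at its lowest located minimum in the gas phase comes to 7.0 kcal/mol at B3LYP-D3(BJ)/def2-SVP, 5.2 kcal/mol at B3LYP-D3(BJ)/def2-TZVP, 12.7 kcal/mol at M06-2X/6-31G(d), 11.2 kcal/mol at ωB97X-D/def2-SVP and 10.9 kcal/mol at ωB97M-V/def2-TZVP. The blind forecast of 24.0 kcal/mol for the barrier in electronic energy above the reactant at its lowest located minimum at ωB97M-V/def2-TZVP//B3LYP-D3(BJ)/def2-SVP in the gas phase came out 13.1 kcal/mol too high.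

The surroundings come in next. Going from the gas phase to a conductor-like polarizable continuum model of acetonitrile at B3LYP-D3(BJ)/def2-SVP, in electronic energy, lowers the barrier, counted from the reactant at its lowest located minimum, by 2.3 kcal/mol. Likewise, going from the gas phase to a conductor-like polarizable continuum model of toluene at B3LYP-D3(BJ)/def2-SVP, in electronic energy, lowers the barrier, counted from the reactant at its lowest located minimum, by 1.2 kcal/mol.

The geometry of the two breaking bonds is the following question. The carbon-carbon bond appears with C10-C7 at 1.55 Å at the reactant end of the path and C10-C7 at 1.68 Å at the transition state. The forecast of 2.15 Å for C10-C7 came out 0.47 Å too long. On the carbon-oxygen side, the optimised structures have C9-O6 at 1.49 Å at the reactant end of the path and C9-O6 at 1.91 Å at the transition state. The forecast of 2.30 Å for C9-O6 came out 0.39 Å too long.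

For the look of the saddle point, the bond orders are of Wiberg's kind, in the IAO basis and the charges are IAO charges, at B3LYP-D3(BJ)/def2-SVP. The bond order of C9-O6 at the transition state, 0.43, is smaller than that of C10-C7, 0.73. Of the two bonds drawn double in the reactant, the saddle point has C11-C4 with a bond order of 1.78 at the transition state and C3-C1 with a bond order of 1.74. The ring bonds at the bridgehead C10 show C10-C11 with a bond order of 1.06 and C10-C3 with a bond order of 1.07. Those at the bridgehead C9 show C4-C9 with a bond order of 1.08 and C9-C1 with a bond order of 1.05. Within the leaving bridge stands O6-C7 with a bond order of 1.34.

The charges on the atoms of the carbon-oxygen bond can be read at both points of the path. The oxygen has -0.36 e on O6 at the reactant end of the path and -0.44 e on O6 at the transition state. Its carbon partner has 0.39 e on C9 at the reactant end of the path and 0.37 e on C9 at the transition state.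

How far the breaking bonds have come is the last measure. C10-C7 stands at 19% of its change in bond order, and C9-O6 stands at 49% of its change in bond order. The two breaking bonds have made 34% of their change in bond order on average. As for the sequence, along the path C9-O6 changes before C10-C7. Along the path the bonds change in one stage. On where the saddle point lies along the path, the blind forecast that the transition state would be early holds: this is an early transition state.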